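The first reactant, `[H]/[N:9]=[C:5](\C)[C:2]1(C)N[CH:1]1O`, holds a three-membered ring made of C1, C2 and a ring nitrogen. C1 carries a hydroxyl group and one hydrogen. C2 carries a methyl group and the carbon C5, which is doubly bonded to N9 and bears a methyl group of its own. N9 has one hydrogen. The second reactant is dihydrogen, `[H][H]`.

Which bonds must change to reach `C/[C:5]([NH2:9])=[C:2](/C)N[CH2:1]O`? Ha-Hb breaks and C1-C2 breaks, which opens the small ring. N9-Ha forms and C1-Hb forms. C5-N9 drops to a single bond and C2-C5 rises to a double bond. The reacting atoms N9, C5, C2, C1, Hb and Ha make up a ring of six atoms at the transition state.

What would one expect from these structures alone? The forecaster reasoned that dihydrogen adds across the chain from N9 to C1 in a single cyclic event. It reasoned that the strong and nonpolar bond of dihydrogen should make the climb costly. The opening of the small ring was expected to ease that cost, and the ring nitrogen and the hydroxyl group were expected to support positive character at C1. The forecaster argued that N9 would accept Ha readily as a proton.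

The forecaster thought that this polarisation would loosen C1-C2 ahead of the making of C1-Hb. It pictured a path in two phases, with ring opening and proton transfer expected to come before hydride delivery to C1. The single transition state was expected to sit midway between the two ends.

Two conventions are needed for what comes next. Throughout, by bond order is meant the Wiberg bond order in the IAO basis, by charge the IAO charge. As for the energies, energies are given in electronic energy at B3LYP-D3(BJ)/def2-SVP in the gas phase, unless something else is named, and a barrier is counted from the complex of the two partners.

Where do the atoms stand at the start of the stretch? Look at how distant Hb is from C1, and at the dihydrogen bond itself: at 2% of the stretch of the path in which the bonds change the electronic energy at B3LYP-D3(BJ)/def2-SVP in the gas phase is 13.6 kcal/mol above the complex of the two partners, with C1-Hb at 2.47 Å (bond order 0.01), N9-Ha at 1.90 Å (0.07), Ha-Hb at 0.79 Å (0.91), C1-C2 at 1.60 Å (0.83).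

How high is the top of the path? The calculation finds a barrier in electronic energy above the complex of the two partners at B3LYP-D3(BJ)/def2-SVP in the gas phase that comes to 53.1 kcal/mol. Single-point refinement on the same geometry yields a barrier in electronic energy above the complex of the two partners at ωB97M-V/def2-TZVP//B3LYP-D3(BJ)/def2-SVP in the gas phase that comes to 60.9 kcal/mol. On the height, the blind forecast of 42.0 kcal/mol for the barrier in electronic energy above the complex of the two partners at B3LYP-D3(BJ)/def2-SVP in the gas phase came out 11.1 kcal/mol too low.

Where along the stretch is that top? The transition state lies at 66% of the stretch of the path in which the bonds change. Regarding its position, the blind forecast that the transition state would be central holds: judged by how far the bond changes have come, the transition state is central.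

How do the two bonds to hydrogen and the dihydrogen bond compare at the top? At the transition state, Ha-Hb and N9-Ha are about equally far along, and at the transition state, C1-Hb is less advanced than N9-Ha.

The next thing to look at is the molecule just beyond the top, where the four bonds can be read side by side once more: at 73% of the stretch of the path in which the bonds change the electronic energy at B3LYP-D3(BJ)/def2-SVP in the gas phase is 51.5 kcal/mol above the complex of the two partners, with C1-Hb at 1.67 Å (bond order 0.49), N9-Ha at 1.10 Å (0.73), Ha-Hb at 1.33 Å (0.19), C1-C2 at 1.88 Å (0.33).

Does the path show separate phases? The blind forecast that the path would run in two stages does not hold: the path has a single stage.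

Now the sequence of ring opening and hydrogen delivery to C1. The forecast that C1-C2 would change before C1-Hb along the path has the numbers leaning in its favour: the bond orders put C1-C2 slightly ahead, though the lead is not wide enough on every measure for a firm call.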